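The cyclopropyl member is `C[C@@H:7]1[N:4]=[N:1][CH2:9][CH:5]=[C:8]1C1CC1>>C/[CH:7]=[C:8](\C1CC1)[CH:5]=[CH2:9].[N:4]#[N:1]`, and the chloro member is `C[C@@H:7]1[N:4]=[N:1][CH2:9][CH:5]=[C:8]1Cl>>C/[CH:7]=[C:8](\Cl)[CH:5]=[CH2:9].[N:4]#[N:1]`. Taken from left to right as drawn, each of the two reactions is a retro-Diels-Alder loss of dinitrogen from a 3,6-dihydropyridazine to a diene. Both reactions have one molecule on the left-hand side and two on the right-hand side. The left-hand side of each is a six-membered ring of four carbons and two nitrogens, in which N1 and N4 are neighbours, C7 is bonded to N4, C9 is bonded to N1, and C5 and C8 share a double bond. The right-hand side of each is dinitrogen, made up of N1 and N4, and an open-chain diene in which C7, C8, C5 and C9 are bonded in that sequence. The bond changes are common to the two members. C7-N4 breaks and C9-N1 breaks, and the ring is lost. C7-C8 rises to a double bond, C5-C9 rises to a double bond, and C8-C5 drops to a single bond. N1-N4, drawn double on the left-hand side, is drawn triple on the right-hand side. The one group that is changed stands on C8, on both sides of each reaction: a cyclopropyl ring, bonded through one of its carbons, in the cyclopropyl member, and a chlorine atom in the chloro member. C8 is itself an atom whose bonds change, as an end of C7-C8 and of C8-C5. It is next to C7, the carbon end of C7-N4, and C5 separates it from C9, the carbon end of C9-N1. The same structures, those optimised at B3LYP-D3(BJ)/def2-SVP, are used at both levels; a difference of 1.0 kcal/mol or less is too close to call; above that, the lower reaction energy is the more negative or less positive one; one definition serves both members: right-hand side less left-hand side, taken between the separate, relaxed molecules of the two sides; gas phase and electronic energy are common to the four reaction energies. The reaction energies at B3LYP/def2-SVP are -33.8 kcal/mol (the cyclopropyl member) and -38.4 kcal/mol (the chloro member); the two differ by 4.6 kcal/mol, with the chloro member the lower. For the reaction energy at B3LYP-D3(BJ)/def2-SVP the calculation returns -29.7 kcal/mol for the cyclopropyl member and -33.9 kcal/mol for the chloro member: the chloro member is lower in reaction energy by 4.2 kcal/mol. On paper, the chloro member's reaction forwards and the cyclopropyl member's backwards add up to an exchange, whose energy is the chloro member's reaction energy less the cyclopropyl member's. The shifts from B3LYP/def2-SVP to B3LYP-D3(BJ)/def2-SVP are +4.1 kcal/mol (the cyclopropyl member) and +4.5 kcal/mol (the chloro member); that takes the difference from -4.6 kcal/mol to -4.2 kcal/mol: a change of 0.4 kcal/mol. From 253 reactions of this class 315 pairs were formed and counted: the median sizes are 4.3 kcal/mol for the shift of a reaction energy and 0.4 kcal/mol for the change of a difference; in eight pairs out of ten the change stays at 0.9 kcal/mol or less; ranking is possible at B3LYP/def2-SVP for 237 pairs: at B3LYP-D3(BJ)/def2-SVP the ranking comes out the same in 217, opposite in none, too close to call in 20; this pair was itself counted for the class. Looking ahead to the next pair of this class, the difference at B3LYP/def2-SVP serves as the estimate at B3LYP-D3(BJ)/def2-SVP, to within 0.9 kcal/mol eight times out of ten; in 217 of the 237 ranked pairs the lower member stays the same; a difference changes by 0.4 kcal/mol in the median, a reaction energy on its own shifts by 4.3 kcal/mol: at least twice as much; the counts compare one setting with the other and give no verdict on either level. This pair: a change of 0.4 kcal/mol in the difference, within the 0.9 kcal/mol that covers eight pairs in ten; the chloro member stays the lower member, at B3LYP/def2-SVP and at B3LYP-D3(BJ)/def2-SVP.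

How often such an estimate holds was counted on some computed cases of the class; for further cases it may hold less often.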